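`CC[C:9]1=[C:5](OC)[C@H:8]2CC[C@@H:3]1[C:4]2=[O:1]>>CC[C:9]1=[CH:3]CC[CH:8]=[C:5]1OC.[C-:4]#[O+:1]`

`CO[C:9]1=[C:5](OC)[C@H:8]2CC[C@@H:3]1[C:4]2=[O:1]>>CO[C:9]1=[CH:3]CC[CH:8]=[C:5]1OC.[C-:4]#[O+:1]`

One class holds both reactions shown: taken from left to right as drawn, either one is a cheletropic loss of carbon monoxide from a cyclic ketone to a diene.

Same in both members: a six-membered carbon ring, spanned by a one-carbon ketone bridge, with one ring double bond and a methoxy group on that double bond. Notes on the drawing, good for the ethyl member and the methoxy member alike. The left-hand side is one molecule. C4 is the bridge carbon, double-bonded to O1 and singly bonded to the bridgeheads C3 and C8, and C5-C9 is the ring double bond, with the fixed methoxy group on C5. The right-hand side is two molecules: a monocyclic diene and carbon monoxide. Gone on the right are C8-C4 and C3-C4, which both break. In the ring, C8-C5 rises to a double bond, C9-C3 rises to a double bond, and C5-C9 drops to a single bond. C4-O1 is drawn as a triple bond on the right, with a formal negative charge on C4 and a formal positive charge on O1. The one changed group is on C9, on both sides: ethyl in the ethyl member, methoxy in the methoxy member. That puts it directly on an atom whose bonds change, next to C3 and C5, and on the right C9 is an inner carbon of the diene.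

The level B3LYP-D3(BJ)/def2-SVP and electronic energy are common to the four reaction energies; a difference of 1.0 kcal/mol or less is too close to call; above that, the lower reaction energy is the more negative or less positive one; both reaction energies are defined alike: the difference between the separate, relaxed molecules of the two sides, with the left-hand side subtracted; structures are not part of the comparison: reactants and products are the gas-phase ones in both media.

The ethyl member has a reaction energy of 7.8 kcal/mol in the gas phase, the methoxy member one of 6.8 kcal/mol; with a difference of 1.0 kcal/mol no lower member is named.

Taken in a conductor-like polarizable continuum model of toluene, the reaction energy is 9.3 kcal/mol in the ethyl member's case and 7.3 kcal/mol in the methoxy member's: the methoxy member is lower in reaction energy by 2.0 kcal/mol.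

On paper, the methoxy member's reaction forwards and the ethyl member's backwards add up to an exchange, whose energy is the methoxy member's reaction energy less the ethyl member's.

As the medium changes, the ethyl member's reaction energy shifts by +1.5 kcal/mol, the methoxy member's by +0.5 kcal/mol; with its sign, the difference is -1.0 kcal/mol before and -2.0 kcal/mol after the change, 1.0 kcal/mol apart.

Within the class (320 counted pairs from 264 reactions), a pair's difference changes by a median of 0.2 kcal/mol, against 1.3 kcal/mol for a reaction energy alone, both as sizes; in eight pairs out of ten the change is 0.4 kcal/mol or less; 192 pairs can be ranked in the gas phase, and in the conductor-like model of toluene the ranking is unchanged in 178, reversed in none and lost, as too close, in 14; this pair is one of the pairs counted for the class.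

If a pair is a new one of this class, take the difference in the conductor-like model of toluene to be its value in the gas phase: within 0.4 kcal/mol of that value eight times out of ten; the ranking is kept in 178 of 192 ranked pairs; a difference changes by 0.2 kcal/mol in the median, a reaction energy on its own shifts by 1.3 kcal/mol: at least twice as much; the 0.4 kcal/mol reflects how the differences scatter, not how accurate the continuum model is.

This pair's own difference changes by 1.0 kcal/mol between the two settings, outside the rule's 0.4 kcal/mol; no ranking can be given in the gas phase; in the conductor-like model of toluene the methoxy member is the lower.

How often such an estimate holds was counted on some computed cases of the class; for further cases it may hold less often.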